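`CC(C)(C)/[C:4](=[N:8]\C)[N:7]=[N+:1]=[N-:5]`

The question is what the group on C4 changes in the ring closure of `C/[N:8]=[C:4](/[N:7]=[N+:1]=[N-:5])C(C)(C)C` to `C[n:8]1[n:5][n:1][n:7][c:4]1C(C)(C)C` when a 3-nitrophenyl group takes the place of the tert-butyl group, as in `C/[N:8]=[C:4](/[N:7]=[N+:1]=[N-:5])c1cccc([N+](=O)[O-])c1` going to `C[n:8]1[n:5][n:1][n:7][c:4]1-c1cccc([N+](=O)[O-])c1`. In both reactants C4 is bonded to the imine nitrogen N8, which bears a methyl group, and to N7, the near end of the azide chain N7, N1, N5. The varied group sits directly on C4, an atom next to N8 and N7. N8-N5 forms and closes the chain. Each product is a five-membered ring of C4 and four nitrogens.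

The forecaster reasoned that N8 would attack N5 as a nucleophile, and that a richer N8 would close the ring more easily. It expected the tert-butyl group to act as a mild donor and raise the density at N8. The forecaster thought the nitro group would pull density from the arene and from N8. The forecaster argued that the aryl ring would conjugate with the open reactant, and that giving this up would add to the barrier. The forecaster pictured the tert-butyl group pushing the reacting ends together, and it expected no such push from the flat aryl ring. The forecaster concluded that both effects would give the tert-butyl member the lower barrier, and it guessed the size of the gap.

Energies are given in electronic energy at ωB97M-V/def2-TZVP//B3LYP-D3(BJ)/def2-SVP in the gas phase, unless something else is named, and a barrier is counted from the reactant at its lowest located minimum. On the order of the two members: the blind forecast that the tert-butyl member would have the lower barrier holds: the barrier in electronic energy above the reactant at its lowest located minimum at ωB97M-V/def2-TZVP//B3LYP-D3(BJ)/def2-SVP in the gas phase for the tert-butyl member, 12.3 kcal/mol, is lower than that for the 3-nitrophenyl member, 13.8 kcal/mol. The blind forecast of 2.0 kcal/mol for the gap by which the tert-butyl member would lie below the other, both barriers taken in electronic energy above the reactant at its lowest located minimum at ωB97M-V/def2-TZVP//B3LYP-D3(BJ)/def2-SVP in the gas phase, came out 0.5 kcal/mol too large, which counts as a hit. For the pair, the barrier in electronic energy above the reactant at its lowest located minimum at ωB97M-V/def2-TZVP//B3LYP-D3(BJ)/def2-SVP in the gas phase of the tert-butyl member lies 1.5 kcal/mol below that of the 3-nitrophenyl member.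

The bond to ask about at each transition state is N8-N5, with N8 next to C4. The bond orders are of Wiberg's kind, in the IAO basis, at B3LYP-D3(BJ)/def2-SVP. The share of its change in bond order that N8-N5 has made at the transition state of the 3-nitrophenyl member, 23%, and that at the transition state of the tert-butyl member, 21%, are about the same. The transition state is early in both members.

Where does each step end? The reaction energy in electronic energy between the separate, relaxed molecules of the two sides at ωB97M-V/def2-TZVP//B3LYP-D3(BJ)/def2-SVP in the gas phase for the tert-butyl member, -26.8 kcal/mol, is lower than that for the 3-nitrophenyl member, -23.1 kcal/mol. Finally, the barrier in electronic energy above the reactant at its lowest located minimum at B3LYP-D3(BJ)/def2-SVP in the gas phase for the tert-butyl member, 11.7 kcal/mol, is lower than that for the 3-nitrophenyl member, 13.0 kcal/mol.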